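The forecaster had before it only drawn structures, the list of bonds that change, and the kind of quantity asked for; it had no geometry, no energy and no bond order from any calculation. What can be read off the drawing is this. The reactant `C=[C:4]1[C:1](=O)[C:2](C)(C)[C:9]1(C)C` is a four-membered carbon ring. C1 carries the carbonyl oxygen, C4 carries an exocyclic methylene group, and C2 and C9 each carry two methyl groups. The ring runs from C4 to C1, on to C2, on to C9 and back to C4. In the step under discussion C2-C1 breaks and C9-C4 breaks, and the ring falls into two fragments: `C[C:2](C)=[C:9](C)C`, which keeps C2 and C9, and `C=[C:4]=[C:1]=O`, which keeps C1 and C4. C2-C9 rises to a double bond, and C1-C4 rises to a double bond as well.

From this the forecaster reasoned backwards from the reverse reaction, the addition of a ketene to an alkene. It reasoned that such additions close the bond to the central ketene carbon ahead of the other bond. Read in the opposite direction, C9-C4 should then be stretched much further at the transition state than C2-C1. The forecaster thought that the cleavage of C9-C4 would also profit from the neighbouring methylene group on C4 and from the full substitution of C9. On the energy, the forecaster argued that the four methyl groups would ease the opening, since they should end up on a well-stabilised tetrasubstituted alkene. Against this the forecaster judged the cumulene fragment to be high in energy, so that the step should be endothermic. A transition state that looks like the products was therefore expected, with both breaking bonds stretched beyond their ring values.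

The geometry comes first. In the optimised reactant the two bonds that break start from a C2-C1 distance of 1.55 Å at the reactant end of the path and a C9-C4 distance of 1.53 Å. At the saddle point, where the reacting atoms form a ring of four atoms, the bond next to the carbonyl group shows a C2-C1 distance of 1.83 Å at the transition state. On this length, the forecast of 2.05 Å for C2-C1 came out 0.22 Å too long. The other breaking bond, on the side of the methylene-bearing carbon, reaches a C9-C4 distance of 2.53 Å. The forecast of 2.45 Å for C9-C4 came out 0.08 Å too short, which counts as a hit.

How far each bond has come is a question for the bond orders; by bond order is meant the Wiberg bond order in the IAO basis, by charge the IAO charge, at B3LYP-D3(BJ)/def2-SVP. The saddle point has a C2-C1 bond order of 0.53 at the transition state and a C9-C4 bond order of 0.21. The two bonds that end up as double bonds in the fragments stand at a C2-C9 bond order of 1.24 and a C1-C4 bond order of 1.45. Expressed as progress, C2-C1 has made 43% of its change in bond order, and C9-C4 has made 78% of its change in bond order. Followed over the whole course of the step, along the path the bonds change in one stage, and along the path C2-C1 lags behind C9-C4. For the pair of ring bonds, on average the two breaking bonds stand at 61% of their change in bond order at the transition state. As to where the saddle point lies, the blind forecast that the transition state would be late holds: the saddle point is late.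

The charges at the ends of the longer contact can be set beside their starting values. C9 goes from a charge of 0.03 e on C9 at the reactant end of the path to a charge of 0.14 e on C9 at the transition state. C4 goes from a charge of -0.05 e on C4 at the reactant end of the path to a charge of -0.13 e on C4 at the transition state.

There remain the energies, and a convention is needed for them: the level is ωB97M-V/def2-TZVP//B3LYP-D3(BJ)/def2-SVP in the gas phase and the energies are given in electronic energy, unless something else is named; a barrier is counted from the minimum at the reactant end of the path. For the separation into the two fragments the calculation finds a 43.0 kcal/mol reaction energy in electronic energy between the minima at the two ends of the path at ωB97M-V/def2-TZVP//B3LYP-D3(BJ)/def2-SVP in the gas phase. The height of the saddle point is available from three functionals on one set of geometries. The functional used for the optimisation itself yields a barrier of 55.1 kcal/mol in electronic energy above the minimum at the reactant end of the path at B3LYP-D3(BJ)/def2-SVP in the gas phase. A single-point evaluation with the second functional leads to a barrier of 57.3 kcal/mol in electronic energy above the minimum at the reactant end of the path at M06-2X/def2-TZVP//B3LYP-D3(BJ)/def2-SVP in the gas phase. The third functional returns a barrier of 60.0 kcal/mol in electronic energy above the minimum at the reactant end of the path at ωB97M-V/def2-TZVP//B3LYP-D3(BJ)/def2-SVP in the gas phase. Against this last value, the blind forecast of 50.0 kcal/mol for the barrier in electronic energy above the minimum at the reactant end of the path at ωB97M-V/def2-TZVP//B3LYP-D3(BJ)/def2-SVP in the gas phase came out 10.0 kcal/mol too low.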